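`Clc1cccc(/[N:8]=[CH:5]/[CH:2]=[CH:6]\[CH3:1])c1`

Start with two bonds, H1-C1 and H1-N8, and keep the reaction as drawn in front of you: `Clc1cccc(/[N:8]=[CH:5]/[CH:2]=[CH:6]\[CH3:1])c1>>Clc1cccc([NH:8]/[CH:5]=[CH:2]\[CH:6]=[CH2:1])c1`. What has to break? H1-C1 breaks, on the methyl carbon. What has to form? H1-N8 forms, on the imine nitrogen. The step drawn here, read from left to right, is a [1,5] sigmatropic shift of hydrogen from a methyl group, cis to the imine carbon and facing the lone pair of nitrogen, to the nitrogen of a 1-azadiene, giving a dienamine.

Now walk along the chain with me, from C1 to N8. You have C1 on C6, C6 on C2, C2 on C5 and C5 on N8, and the reactant is drawn with double bonds at C6-C2 and C5-N8. In the product, you find each of them moved one place along the chain: C1-C6 rises to a double bond and C2-C5 rises to a double bond, while C6-C2 drops to a single bond and C5-N8 drops to a single bond. Does the chlorinated ring take part? In the drawing, no: it stays attached to N8 on both sides, and none of its bonds changes.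

So what is open? How high is the barrier to this step, and how far does that number differ from level to level? You need the ground beneath the numbers as well. The saddle point and the minima on both sides were optimised at B3LYP-D3(BJ)/def2-SVP in the gas phase, and those structures stay as they are. Every other level you meet here is a single point on them. Unless something else is named, barriers are counted from the reactant at its lowest located minimum and given in electronic energy, in the gas phase, at B3LYP-D3(BJ)/def2-SVP.

Take the shifts first. What does each level do to the number? Begin with the level that shares the functional of the geometry and swaps the basis set: going from B3LYP-D3(BJ)/def2-SVP to B3LYP-D3(BJ)/6-31G(d)//B3LYP-D3(BJ)/def2-SVP, in electronic energy in the gas phase, raises the barrier, counted from the reactant at its lowest located minimum, by 4.3 kcal/mol. Next comes another functional on that basis set: going from B3LYP-D3(BJ)/def2-SVP to M06-2X/6-31G(d)//B3LYP-D3(BJ)/def2-SVP, in electronic energy in the gas phase, raises the barrier, counted from the reactant at its lowest located minimum, by 5.5 kcal/mol. Back on the basis set of the geometry, with a third functional, going from B3LYP-D3(BJ)/def2-SVP to PBE0-D3(BJ)/def2-SVP//B3LYP-D3(BJ)/def2-SVP, in electronic energy in the gas phase, lowers the barrier, counted from the reactant at its lowest located minimum, by 1.9 kcal/mol. Then change both names once again: going from B3LYP-D3(BJ)/def2-SVP to ωB97X-D/def2-TZVP//B3LYP-D3(BJ)/def2-SVP, in electronic energy in the gas phase, raises the barrier, counted from the reactant at its lowest located minimum, by 4.0 kcal/mol.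

Now the barriers themselves, in that order. Keeping the structures of the saddle point and of the minima on both sides as B3LYP-D3(BJ)/def2-SVP gave them, the barrier in electronic energy above the reactant at its lowest located minimum in the gas phase is 26.3 kcal/mol at B3LYP-D3(BJ)/def2-SVP, 30.6 kcal/mol at B3LYP-D3(BJ)/6-31G(d), 31.8 kcal/mol at M06-2X/6-31G(d), 24.4 kcal/mol at PBE0-D3(BJ)/def2-SVP and 30.3 kcal/mol at ωB97X-D/def2-TZVP.

Turn now to the two ends of the step. What separates reactant and product at each level? The calculation gives a reaction energy of 0.2 kcal/mol at B3LYP-D3(BJ)/def2-SVP in the gas phase, in electronic energy, between the reactant and the product, each at its lowest located minimum. Then you have a reaction energy of 5.8 kcal/mol at B3LYP-D3(BJ)/6-31G(d)//B3LYP-D3(BJ)/def2-SVP in the gas phase, in electronic energy, between the reactant and the product, each at its lowest located minimum. Beside it stands a reaction energy of 5.1 kcal/mol at M06-2X/6-31G(d)//B3LYP-D3(BJ)/def2-SVP in the gas phase, in electronic energy, between the reactant and the product, each at its lowest located minimum. The list goes on with a reaction energy of -0.4 kcal/mol at PBE0-D3(BJ)/def2-SVP//B3LYP-D3(BJ)/def2-SVP in the gas phase, in electronic energy, between the reactant and the product, each at its lowest located minimum. It closes with a reaction energy of 1.8 kcal/mol at ωB97X-D/def2-TZVP//B3LYP-D3(BJ)/def2-SVP in the gas phase, in electronic energy, between the reactant and the product, each at its lowest located minimum.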